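`O=[N+]([O-])/[CH:6]=[CH:3]/[CH:8]=[CH2:9].N#CCOC(=O)[CH:2]=[CH2:4]`

The ring in which the bonds change holds six atoms, C2, C4, C6, C3, C8 and C9, and two molecules supply them in the reaction `O=[N+]([O-])/[CH:6]=[CH:3]/[CH:8]=[CH2:9].N#CCOC(=O)[CH:2]=[CH2:4]>>N#CCOC(=O)[C@H:2]1[CH2:9][CH:8]=[CH:3][C@@H:6]([N+](=O)[O-])[CH2:4]1`. Four of these carbons belong to an open-chain diene, a chain that runs C6, C3, C8, C9 with its double bonds at C3-C6 and C9-C8. One end of this chain, C6, bears a nitro group; the other end, C9, is an unsubstituted methylene; C3 and C8 are its two inner carbons. The remaining two ring atoms are the double bond C2-C4 of an acrylate ester. There C4 is a methylene end, and C2 bears the ester carbonyl, whose single-bonded oxygen carries a cyanomethyl group. Two carbon-carbon bonds form: C9-C2 joins the methylene end of the diene to the ester-bearing carbon, and C6-C4 joins the nitro-bearing carbon to the methylene end of the alkene. C2-C4, C9-C8 and C3-C6 each drop to a single bond, and C8-C3 rises to a double bond. The transition state is endo and s-cis, with the oxygen of the carbonyl group on C2 on the same side of its bond to C2 as the double bond C2-C4. New in the product is a six-membered carbon ring in which C2 bears the ester group, C6 bears the nitro group, and the methylene C4 stands between them.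

We have computed 31 reactions of this reaction's class ourselves and counted them into a card (a summary in numbers, counted over reactions of one class); as drawn, each of them is a Diels-Alder reaction; these reactions all pair a 1-substituted open-chain diene with a monosubstituted alkene; where a reaction has more than one path, the card counts the one that puts the dienophile's carbonyl, cyano or nitro group on its double bond endo (under the diene, towards its two inner carbons) and places the carbon that bears it 1,3 to the diene's substituted carbon on the new ring. The setting: electronic energy, ωB97M-V/def2-TZVP//B3LYP-D3(BJ)/def2-SVP, the gas phase; a barrier is measured from the separated molecules. The card's barriers have a median of 18.5 kcal/mol; eight of ten lie between 14.6 kcal/mol and 22.4 kcal/mol. The card's test on itself: each member is left out in turn and given the median of the others; the mean absolute error is 3.6 kcal/mol, and 10% of the estimates lie within two kcal/mol. Left out in its turn, this reaction is given 18.6 kcal/mol. 14.1 kcal/mol is the barrier from this reaction's own calculation. Of the card's barriers eight in ten fill a range, and this one lies under its lower end. The estimate came out 4.5 kcal/mol too high, a miss larger than the card's mean error of 3.6 kcal/mol. The card tells the two forming bonds by their length: in each of its reactions the shorter one and the longer one; at the saddle point, the shorter forming bond (C6-C4 here) spans 2.06 Å to 2.15 Å over the card's middle eight tenths, is estimated at 2.11 Å and calculated at 2.11 Å; the longer forming bond (C9-C2 here) spans 2.33 Å to 2.52 Å over the card's middle eight tenths, is estimated at 2.42 Å and calculated at 2.39 Å.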